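Where between its two ends does the transition state lie when a single step has to join one carbon to another and a sulfur to an oxygen?

The case is `FC(F)[C:3]#[N+:2][S-:1].COC[C:5](c1ncco1)=[O:4]>>COC[C@:5]1(c2ncco2)[C:3](C(F)F)=[N:2][S:1][O:4]1`. As drawn, from left to right, this step is a 1,3-dipolar cycloaddition of a nitrile sulfide to a carbonyl group. This way round is computed here as a rival to the other one; whether partners of these two kinds take it in an experiment is not said here. Partner A is `FC(F)[C:3]#[N+:2][S-:1]`, which bears S1, N2 and C3, and partner B is `COC[C:5](=[O:4])c1ncco1`, which bears O4 and C5.

In partner A the chain runs S1, N2, C3, with a formal negative charge on S1, a formal positive charge on N2 and a difluoromethyl group on C3. In partner B the carbonyl carbon C5 bears a methoxymethyl group and an oxazole ring, and O4 is the carbonyl oxygen. Two bonds form, C3-C5 and S1-O4. C5-O4 drops to a single bond. C3-N2, drawn triple in partner A, is drawn double in the product. The product is drawn with a five-membered ring.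

The drawing leaves several matters open. Do the two new bonds take shape along one stage of the path? How long are they at the saddle point? Which partner gives up electrons on the way there?

The path has a single stage, and the optimised saddle point has C3-C5 at 1.97 Å and S1-O4 at 2.41 Å at the transition state. Its motion appears in a single imaginary frequency of 424i cm-1: C3-C5 makes up 83% of the stretching of the two forming bonds in the imaginary mode, and S1-O4 makes up 17% of the stretching of the two forming bonds in the imaginary mode. The product end provides the yardstick, with C3-C5 measuring 1.54 Å at the product end of the path and S1-O4 measuring 1.72 Å.

The bond orders are of Wiberg's kind, in the IAO basis and the charges are IAO charges, at B3LYP-D3(BJ)/def2-SVP. How far has each forming bond come at the saddle point? C3-C5 has made 46% of its change in bond order at the transition state, and S1-O4 has made 35% of its change in bond order. The two drawn multiple bonds appear there with a bond order of 2.03 for C3-N2 and a bond order of 1.47 for C5-O4. Where, then, does this structure stand on the path? The transition state is central, and the two forming bonds have made 40% of their change in bond order on average at the transition state.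

Now the direction of electron flow. The frontier orbitals of the separate partners offer one view: the gap from the HOMO of partner A to the LUMO of partner B at B3LYP-D3(BJ)/def2-SVP, 4.4 eV, is smaller than the gap from the HOMO of partner B to the LUMO of partner A at B3LYP-D3(BJ)/def2-SVP, 5.3 eV. The saddle point offers another: partner A has given up 0.24 e of charge at the transition state, and partner B has taken up 0.24 e of charge at the transition state. Where does the change appear on the atoms that meet? S1 carries -0.06 e on S1 at the reactant end of the path and 0.29 e on S1 at the transition state. O4 carries -0.37 e on O4 at the reactant end of the path and -0.46 e on O4 at the transition state.

How high is this saddle point, and where does the step end? Energies are given in free energy (low modes after Grimme, 1 M) at ωB97X-D/def2-TZVP//B3LYP-D3(BJ)/def2-SVP in the gas phase, unless something else is named, and a barrier is counted from the complex of the two partners. Reaching the saddle point takes a 25.5 kcal/mol barrier in free energy (low modes after Grimme, 1 M) above the complex of the two partners at ωB97X-D/def2-TZVP//B3LYP-D3(BJ)/def2-SVP in the gas phase. The step closes with a reaction energy in free energy (low modes after Grimme, 1 M) between the minima at the two ends of the path at ωB97X-D/def2-TZVP//B3LYP-D3(BJ)/def2-SVP in the gas phase that comes to -13.1 kcal/mol.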